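`CCC(=O)[C:4]1=[CH:8][O:5][C:3]1(C)C`

Both reactions start from a ring of four atoms, three carbons and one oxygen. The oxygen is O5, bonded to C3, which carries two methyl groups, and to C8, which carries one hydrogen. C8 is double-bonded to C4, and C4 closes the ring to C3.

One thing differs: the group on C4. The first starting material, `CCC(=O)[C:4]1=[CH:8][O:5][C:3]1(C)C`, has a propanoyl group there, and the second, `C[C:3]1(C)[O:5][CH:8]=[C:4]1C1CC1`, has a cyclopropyl group. The drawn change is the same for both: `CCC(=O)[C:4]1=[CH:8][O:5][C:3]1(C)C>>CCC(=O)[C:4]([CH:8]=[O:5])=[C:3](C)C` and `C[C:3]1(C)[O:5][CH:8]=[C:4]1C1CC1>>C[C:3](C)=[C:4](C1CC1)[CH:8]=[O:5]`. O5-C3 breaks and the ring opens. O5-C8 rises to a double bond, C4-C3 rises to a double bond, and C8-C4 drops to a single bond. The varied group sits next to the breaking bond: C4 is bonded to C3, one end of O5-C3.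

A chemist looking at these two drawings has some plain questions. How high is the barrier with each group on C4? How long is O5-C3 at each transition state? Where on the path does each transition state stand, and what charge sits at the two ends of the breaking bond?

Start with the energy. The setting, unless another is named: electronic energy, ωB97M-V/def2-TZVP//B3LYP-D3(BJ)/def2-SVP, the gas phase; a barrier is measured from the reactant at its lowest located minimum. In the calculation, from the propanoyl member to the cyclopropyl member the barrier in electronic energy above the reactant at its lowest located minimum at ωB97M-V/def2-TZVP//B3LYP-D3(BJ)/def2-SVP in the gas phase goes up by 5.7 kcal/mol, from 23.5 kcal/mol to 29.2 kcal/mol. Beside this stands a second pair: the barrier in electronic energy above the reactant at its lowest located minimum at B3LYP-D3(BJ)/def2-SVP in the gas phase for the cyclopropyl member, 25.6 kcal/mol, is higher than that for the propanoyl member, 19.7 kcal/mol.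

Now to the two transition states, and to the way they are described: the charges are IAO charges and the bond orders are of Wiberg's kind, in the IAO basis, at B3LYP-D3(BJ)/def2-SVP. Take the breaking bond. In the optimised structures, O5-C3 at the transition state of the cyclopropyl member, 2.08 Å, is shorter than that bond at the transition state of the propanoyl member, 2.13 Å. Along the path, the transition state of the propanoyl member is late, while the transition state of the cyclopropyl member is central.

Where do the two steps end, at `CCC(=O)C(C=O)=C(C)C` and `CC(C)=C(C=O)C1CC1`? By the calculation, the reaction energy in electronic energy between the reactant and the product, each at its lowest located minimum at ωB97M-V/def2-TZVP//B3LYP-D3(BJ)/def2-SVP in the gas phase for the propanoyl member, -12.9 kcal/mol, is higher than that for the cyclopropyl member, -18.4 kcal/mol.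

Back at the transition states, look at the two ends of the breaking bond. At the oxygen end, the propanoyl member shows a charge of -0.45 e on O5 at the transition state of the propanoyl member, and the cyclopropyl member shows a charge of -0.47 e on O5 at the transition state of the cyclopropyl member. At the carbon end, the one next to the varied group, the charge on C3 at the transition state of the cyclopropyl member, 0.27 e, is more negative than that at the transition state of the propanoyl member, 0.31 e.

Does the charge on C3 go along with the barrier here?

In this pair the lower barrier in electronic energy above the reactant at its lowest located minimum at ωB97M-V/def2-TZVP//B3LYP-D3(BJ)/def2-SVP in the gas phase goes with the more positive charge on C3 at the transition state.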